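Here is what the forecaster had in front of it, and what you should look at too: `[C@]([O-:3])([NH+:2]1CCCC1)(OC)[C@@H](Oc1ccc(Oc2nc3c(nc2)ccc(C)c3)cc1)C.c1cc[c:8]([nH:5]c1)=[O:1]>>c1c(Oc2nc3c(nc2)ccc(c3)C)ccc(c1)O[C@H]([C@](OC)([N:2]1CCCC1)[OH:3])C.c1cc[n:5][c:8](c1)[OH:1]`. The forecaster's first thought on these structures was that the pyridone should act as a two-handed shuttle across the adduct. The drawing shows a proton relay via 2-pyridone which converts a zwitterionic tetrahedral adduct into the neutral form.

What can you read off the drawing? In the substrate, O3 carries the negative charge, and N2 carries H2 and the positive charge. In the pyridone, N5 carries H5 and C8 carries O1. Which bonds change? O3-H5 and H2-O1 form, while N2-H2 and N5-H5 break.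

So how high should the barrier be? The forecaster reasoned that in the gas phase the separated charges were poorly stabilised. It argued that the alkoxide oxygen was very basic. Two strong contacts should have brought the heavy atoms close together in the reactants, so little reorganisation should be needed. The barrier would then be mostly the cost of moving the protons through short contacts, and thermal corrections might trim it further.

And the lengths around H5? The forecaster reasoned that the alkoxide was the strongest base present. It thought the pyridone's N5-H5 was fairly acidic. It expected H5 to sit past the midpoint at the transition state and nearer O3, with N5-H5 stretched. The short separation of the heavy atoms should keep both lengths modest.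

Now you can turn to the numbers.

A neural network potential named OrbMol v2 yielded the structures and energies. For all that comes below, gas-phase free energy (Grimme's treatment of low modes, 298 K, 1 atm) is meant, measured from the minimum at the start of the path; at the start of the path the molecules form a single complex.

How high is it, then? The relay costs a 1.1 kcal/mol barrier. The blind forecast of 3.0 kcal/mol for the barrier came out 1.9 kcal/mol too high. Just one starting arrangement and conformer of the partners was followed.

Next, look at the bonds themselves. Wiberg bond orders come from GFN2-xTB. The two bonds to H2 show a bond order of 0.67 for N2-H2 at the saddle point and a bond order of 0.21 for H2-O1. The two bonds to H5 show a bond order of 0.34 for N5-H5 and a bond order of 0.53 for O3-H5. What about the pyridone's carbon-oxygen bond? Here the computation yields a bond order of 1.38 for O1-C8.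

Now the distances, one proton at a time. Around H2, the optimised structures have N2-H2 measuring 1.04 Å at the start of the path and N2-H2 measuring 1.11 Å in the transition state. On the side of O1, you find H2-O1 at 1.46 Å at the saddle and H2-O1 measuring 1.01 Å in the path's last minimum.

Where does H5 sit? On the nitrogen side, the structures have N5-H5 of length 1.06 Å at the path's reactant end and N5-H5 measuring 1.37 Å in the transition state. The forecast of 1.32 Å for N5-H5 lay 0.05 Å too short. On the oxygen side, you find O3-H5 measuring 1.14 Å in the transition state and O3-H5 measuring 0.99 Å at the product end of the path. The blind forecast of 1.18 Å for O3-H5 at the saddle point was 0.04 Å too long. The potential mimics ωB97M-V in def2-TZVPD. One shift fitted to DFT on like steps lowered the energy of the saddle point by three tenths of a kcal/mol.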